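The 2-chlorophenyl member: `Clc1ccccc1/[CH:8]=[CH:7]/[CH2:3][B:9](Cl)Cl>>Clc1ccccc1[C@H:8]([B:9](Cl)Cl)[CH:7]=[CH2:3]`

The trimethylsilyl member: `C[Si](C)(C)/[CH:8]=[CH:7]/[CH2:3][B:9](Cl)Cl>>C[Si](C)(C)[C@H:8]([CH:7]=[CH2:3])[B:9](Cl)Cl`

The pair shown is made of two reactions of a single class: from left to right as drawn, a 1,3-borotropic shift of an allylboron compound each time.

The one change between the two structures is the group on C8: a 2-chlorophenyl ring in the 2-chlorophenyl member, a silicon carrying three methyl groups in the trimethylsilyl member. On the left-hand side of each reaction stands an open chain: C3 is a methylene carbon carrying B9, the boron with its two chlorines, and C3 is joined to C7, which is double-bonded to C8. On the right-hand side of each stands the isomer with B9 on C8: C3 is a terminal methylene end, and C8 is a stereocentre holding B9, C7, one hydrogen and the varied group. The right-hand side has the new bond B9-C8, and B9-C3 is lost. C3-C7 rises to a double bond, and C7-C8 drops to a single bond. The varied group stands on C8 on both sides, directly on an atom whose bonds change. In the trimethylsilyl member, silicon is the atom bonded to C8. In the 2-chlorophenyl member, a ring carbon is bonded to C8, and the chlorine stands further off, on the neighbouring ring carbon.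

One definition serves both members: right-hand side less left-hand side, taken between the reactant and the product, each at its lowest located minimum; what is compared throughout is the electronic reaction energy at B3LYP-D3(BJ)/def2-SVP; a difference of 1.0 kcal/mol or less is too close to call; above that, the lower reaction energy is the more negative or less positive one; structures are not part of the comparison: reactants and products are the gas-phase ones in both media. In the gas phase the 2-chlorophenyl member shows a reaction energy of 3.2 kcal/mol, the trimethylsilyl member one of -5.6 kcal/mol; the difference comes to 8.8 kcal/mol, and the lower value belongs to the trimethylsilyl member. For the reaction energy in a conductor-like polarizable continuum model of toluene the calculation returns 3.2 kcal/mol for the 2-chlorophenyl member and -5.8 kcal/mol for the trimethylsilyl member: a difference of 9.0 kcal/mol, and the trimethylsilyl member lies lower. The difference, the trimethylsilyl member's reaction energy less the 2-chlorophenyl member's, is what a formal exchange would cost or give: the trimethylsilyl member's reaction forwards together with the 2-chlorophenyl member's backwards. Putting the conductor-like model of toluene in place of the gas phase shifts the 2-chlorophenyl member's reaction energy by 0.0 kcal/mol and the trimethylsilyl member's by -0.2 kcal/mol; with its sign, the difference is -8.8 kcal/mol before and -9.0 kcal/mol after the change, 0.2 kcal/mol apart. For 88 pairs from 89 reactions of the class, by size, reaction energies shift by 0.2 kcal/mol in the median and differences change by 0.2 kcal/mol; eight in ten differences change by no more than 0.4 kcal/mol; 69 pairs can be ranked in the gas phase, and in the conductor-like model of toluene the ranking is unchanged in 69, reversed in none and lost, as too close, in none; this pair was itself counted. On a further pair from this class, estimate the difference in the conductor-like model of toluene by the one in the gas phase; eight times out of ten the two lie within 0.4 kcal/mol; of the 69 ranked pairs the ranking survives in 69; in this class one reaction energy alone shifts no more than a difference changes: 0.2 kcal/mol against 0.2 kcal/mol in the median; what is measured is the change of medium, not the error of the continuum model. Carried over unchanged, this pair's difference would be off by 0.2 kcal/mol, within the 0.4 kcal/mol allowed; and the trimethylsilyl member keeps the lower reaction energy from the gas phase to the conductor-like model of toluene.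

How often such an estimate holds was counted on some computed cases of the class; for further cases it may hold less often.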